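Two bonds have to be made on the way across `O=c1o[cH:2][cH:9][cH:4][cH:3]1.CS(=O)(=O)/[CH:5]=[CH:1]/C>>CS(=O)(=O)[C@H:5]1[C@H:2]2OC(=O)[C@H:3]([CH:4]=[CH:9]2)[C@@H:1]1C`: C3-C1 and C2-C5. No bond is drawn as breaking. C3-C1 forms between the ring carbon attached to the carbonyl carbon and the alkene carbon that carries the methyl group. C2-C5 forms between the ring carbon attached to the ring oxygen and the alkene carbon that carries the methylsulfonyl group.

What happens to the bonds already there? C1-C5 drops to a single bond. C3-C4 and C9-C2 each drop to a single bond, and C4-C9 rises to a double bond. The product is a bicycle: C2 and C3 are linked through C4 and C9, through C5 and C1, and through the ring oxygen and the carbonyl carbon. The step drawn here, read from left to right, is a Diels-Alder reaction of a 2-pyrone with an alkene.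

How high is the saddle point between these two sides? A barrier becomes a number only once its kind of energy, its zero, its level and its medium are named. From here on, read every energy as electronic energy at ωB97M-V/def2-TZVP on geometries from B3LYP-D3(BJ)/def2-SVP in the gas phase unless the sentence names something else, and every barrier as measured from the separated molecules. On that footing, the calculation places the saddle point at a 21.2 kcal/mol barrier above the separated molecules, in electronic energy at ωB97M-V/def2-TZVP//B3LYP-D3(BJ)/def2-SVP in the gas phase.

What becomes of that figure when the structures stay and only the method for the energy changes? In the calculation, level after level on the same structures (the saddle point and the minima on both sides, from B3LYP-D3(BJ)/def2-SVP), the barrier in electronic energy above the separated molecules in the gas phase reads 14.5 kcal/mol at B3LYP-D3(BJ)/def2-SVP, 20.3 kcal/mol at B3LYP-D3(BJ)/def2-TZVP, 24.2 kcal/mol at ωB97X-D/def2-TZVP and 21.2 kcal/mol at ωB97M-V/def2-TZVP.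

How large are the shifts against the level of the geometries themselves? With B3LYP-D3(BJ)/def2-SVP as the reference, B3LYP-D3(BJ)/def2-TZVP//B3LYP-D3(BJ)/def2-SVP gives a barrier, counted from the separated molecules, that is 5.8 kcal/mol higher, in electronic energy in the gas phase. Next in the series, with B3LYP-D3(BJ)/def2-SVP as the reference, ωB97X-D/def2-TZVP//B3LYP-D3(BJ)/def2-SVP gives a barrier, counted from the separated molecules, that is 9.7 kcal/mol higher, in electronic energy in the gas phase.

What happens to the barrier once a continuum surrounds the molecules? Two solvents enter the calculation, each under two models. For the first solvent, at B3LYP-D3(BJ)/def2-SVP, in electronic energy, a conductor-like polarizable continuum model of acetonitrile in place of the gas phase raises the barrier, counted from the separated molecules, by 2.5 kcal/mol. Under its second model, at B3LYP-D3(BJ)/def2-SVP, in electronic energy, the SMD (solvation model based on density) continuum model of acetonitrile in place of the gas phase raises the barrier, counted from the separated molecules, by 1.7 kcal/mol. For the other solvent, at B3LYP-D3(BJ)/def2-SVP, in electronic energy, a conductor-like polarizable continuum model of toluene in place of the gas phase raises the barrier, counted from the separated molecules, by 1.3 kcal/mol. Under its second model, at B3LYP-D3(BJ)/def2-SVP, in electronic energy, the SMD (solvation model based on density) continuum model of toluene in place of the gas phase raises the barrier, counted from the separated molecules, by 1.5 kcal/mol.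

Where does the step lead once the saddle point is passed? The step has a -18.9 kcal/mol reaction energy between the minima at the two ends of the path, in electronic energy at B3LYP-D3(BJ)/def2-SVP in the gas phase. The same path shows a -24.9 kcal/mol reaction energy between the minima at the two ends of the path, in electronic energy at ωB97M-V/def2-TZVP//B3LYP-D3(BJ)/def2-SVP in the gas phase.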